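Let us begin with what the forecaster could see: the drawn structures, the bonds that change, the level, the medium and the question, and none of the numbers. We put the same reaction on the board: `C1[N:6](CCC2(CNC(CO2)=O)C1)C[C@H](COc1ccccc1)O.c1c([CH2:8][Br:1])ccc(c1)F>>O=C1CO[C@]2(CC[N@@+:6](C[C@@H](O)COc3ccccc3)([CH2:8]c3ccc(F)cc3)CC2)CN1.[Br-:1]`. The drawing shows a displacement of halide from an alkyl halide by a tertiary amine. On the left, N6 sits in a six-membered ring of the substrate and carries a side chain with a hydroxyl group and a phenoxy end. In the fluorobenzyl bromide, C8 stands between the ring and Br1. On the right, N6 bears a formal positive charge and Br1 is a bromide anion. N6-C8 forms and C8-Br1 breaks.

The forecaster reasoned that two neutral molecules would have to separate charge unaided at the transition state, and that this would raise the barrier. It reasoned that three carbon substituents on the nitrogen would raise it further. The forecaster argued that the benzene ring would help by conjugating with C8. The forecaster thought the hydroxyl group could lean toward the departing bromide and offer a stabilising contact. It reasoned that joining two molecules into one would add a free-energy cost on top of the electronic barrier. For the lengths, the forecaster expected C8-Br1 to be strongly stretched at the transition state. It expected N6-C8 to stay somewhat long, since the benzylic centre should tolerate a loose structure.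

Now we turn to the calculation. The neural network potential OrbMol v2 gave energies and structures. In what follows, values are gas-phase free energy (low modes treated after Grimme, 1 atm and 298 K), measured from the isolated molecules, unless said otherwise. Throughout, GFN2-xTB provided both the charges and the Wiberg bond orders.

We take the carbon-bromine bond, and on the left of the board we have C8-Br1 measuring 1.96 Å at the reactant end. The saddle point shows C8-Br1 of length 2.64 Å at the saddle point, and the forecast of 2.55 Å for C8-Br1 ended up 0.09 Å too short. The same picture carries a C8-Br1 bond order of 0.45.

On the nitrogen side, the saddle point has an N6-C8 distance of 2.07 Å at the saddle, and the forecast of 2.10 Å for N6-C8 lay 0.03 Å too long. Beside that length we write an N6-C8 bond order of 0.31. In the product we find N6-C8 at 1.56 Å at the path's product end.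

One question remains on the board: how high the saddle point stands. For the two reactants we arrive at a barrier that comes to 39.0 kcal/mol. The blind forecast of 28.0 kcal/mol for the barrier came out 11.0 kcal/mol too low. One starting conformer underlies the barrier. The potential imitates ωB97M-V/def2-TZVPD.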